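A forecaster was shown the structures, the bonds that change, the level and the medium, and it saw no number from the calculation. The reaction as drawn is `COC(=O)C[N+:5](=[CH2:4])[O-:2].FC[C:9]#[CH:1]>>COC(=O)C[N:5]1[CH2:4][C:9](CF)=[CH:1][O:2]1`. As drawn, from left to right, this step is a 1,3-dipolar cycloaddition of a nitrone to an alkyne. In the labels of that drawing, partner A is `[CH2:4]=[N+:5]([O-:2])CC(=O)OC`, which bears O2, C4 and N5, and partner B is `[CH:1]#[C:9]CF`, which bears C1 and C9.

Partner A carries a formal positive charge on N5 and a formal negative charge on O2. N5 is double-bonded to the methylene carbon C4, and its third substituent is a methylene group joined to the ester group. In partner B a triple bond joins C1 and C9. C1 bears a hydrogen and C9 bears the fluoromethyl group. Two bonds form, C4-C9 and O2-C1, so a ring of five atoms closes: O2, N5, C4, C9 and C1. In the product C4-N5 drops to a single bond, and C9-C1 is drawn as a double bond.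

From these structures the forecaster judged the ester group and the fluoromethyl group to be weak inductive withdrawers. The forecaster reasoned that the triple bond should stay essentially unactivated. With neither partner strongly polarised, both new bonds should be appreciably formed at the transition state. The forecaster argued that carbon-carbon bonding should lead while the oxygen end should lag. That picture would make C4-C9 the shorter of the two forming bonds. Bending the linear alkyne should add a distortion cost, and the forecaster expected that cost to show in the barrier. The gain of two new bonds should make the step strongly exothermic, and the forecaster concluded that the transition state would be early with the forming bonds still long.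

Now the calculation. Here the level is ωB97M-V/def2-TZVP//B3LYP-D3(BJ)/def2-SVP in the gas phase, energies are told in enthalpy and a barrier is measured from the separated molecules, save where something else is named. The separate partners come first, with their frontier orbitals. Partner A has the HOMO of partner A at -6.3 eV at B3LYP-D3(BJ)/def2-SVP and the LUMO of partner A at -0.9 eV at B3LYP-D3(BJ)/def2-SVP. Partner B has the HOMO of partner B at -7.8 eV at B3LYP-D3(BJ)/def2-SVP and the LUMO of partner B at 0.1 eV at B3LYP-D3(BJ)/def2-SVP. Two pairings of an occupied with an empty orbital are open across the partners. The gap from the HOMO of partner A to the LUMO of partner B at B3LYP-D3(BJ)/def2-SVP, 6.4 eV, is smaller than the gap from the HOMO of partner B to the LUMO of partner A at B3LYP-D3(BJ)/def2-SVP, 6.9 eV.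

The next question is the route from the partners to the ring. The path runs in one stage. The climb comes out as a 9.9 kcal/mol barrier above the separated molecules, in enthalpy at ωB97M-V/def2-TZVP//B3LYP-D3(BJ)/def2-SVP in the gas phase. The blind forecast of 14.0 kcal/mol for the barrier in enthalpy above the separated molecules at ωB97M-V/def2-TZVP//B3LYP-D3(BJ)/def2-SVP in the gas phase came out 4.1 kcal/mol too high. The step as a whole carries a reaction energy that comes to -51.2 kcal/mol between the separate, relaxed molecules of the two sides, in enthalpy at ωB97M-V/def2-TZVP//B3LYP-D3(BJ)/def2-SVP in the gas phase.

The geometry of the saddle point comes next, beginning with the carbon-carbon contact. The optimised structure has C4-C9 measuring 2.27 Å at the transition state. The forecast of 2.20 Å for C4-C9 came out 0.07 Å too short, which counts as a hit. The carbon-oxygen contact is the second distance to read. Here the structure has O2-C1 measuring 2.09 Å. The forecast of 2.35 Å for O2-C1 came out 0.26 Å too long. The guess that C4-C9 would be the shorter of the two forming bonds does not hold. For comparison, the product ring has C4-C9 measuring 1.52 Å at the product end of the path and O2-C1 measuring 1.37 Å.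

How far has the bonding come at the saddle point? Bond orders are Wiberg bond orders in the IAO basis and charges are IAO charges, at B3LYP-D3(BJ)/def2-SVP. The two new bonds appear there as C4-C9 with a bond order of 0.30 at the transition state and O2-C1 with a bond order of 0.32. Among the bonds already present in the partners, the same structure has C4-N5 with a bond order of 1.42, C9-C1 with a bond order of 2.49 and N5-O2 with a bond order of 1.23. Between the two molecules, partner A has given up 0.05 e of charge at the transition state, and partner B has taken up 0.05 e of charge at the transition state.

Progress along the path is the last thing to read. C4-C9 has covered 30% of the way to its product bond order at the transition state, and O2-C1 has covered 30% of the way to its product bond order. On average the two forming bonds stand at 30% of their change in bond order. The structure carries a synchronicity of 0.99 at the transition state. At the transition state, C4-C9 and O2-C1 are about equally far along, and along the path C4-C9 and O2-C1 change together. The blind forecast that the transition state would be early holds: the transition state is early.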